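Which groups sit on the reacting atoms of `CS[CH:7]=[C:2]=O.C1CO[CH:5]=[CH:8]C1>>CS[C@@H:7]1[C:2](=O)[C@H:8]2CCCO[C@@H:5]12`? C7 carries a hydrogen and the methylthio group, attached through sulfur. Its neighbour C2 is the central carbon of the ketene: it carries no hydrogen, and its two double bonds run to C7 and to the oxygen. The other partner is a six-membered ring of five carbons and one oxygen. Its double bond joins C5 and C8. C5 carries a hydrogen and the ring oxygen. C8 carries a hydrogen and a ring methylene group.

Which bonds must change to reach the product? The product as drawn is `CS[C@@H:7]1[C:2](=O)[C@H:8]2CCCO[C@H:5]21`. C7-C5 forms, and C2-C8 forms. C7-C2 drops to a single bond, and C8-C5 drops to a single bond. The double bond from C2 to its oxygen stands in the product as drawn. Nothing leaves: every atom of the two partners is found in the one product.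

What does each carbon hold in the product? C7 is bonded to sulfur, a hydrogen, C2 and C5. C2 is a ketone carbon, bonded to its oxygen, C7 and C8. C8 is bonded to a hydrogen, the ring methylene group, C2 and C5. C5 is bonded to a hydrogen, the ring oxygen, C7 and C8.

What ring results? The product holds a ring of four carbons, a cyclobutanone, fused to the six-membered ring of the dihydropyran. The two rings share C5 and C8. The carbon with the methylthio group, C7, is thus bonded to the carbon with the ring oxygen, C5, and the ketone carbon C2 is bonded to C8. As drawn, C7, C8 and C5 are stereocentres.

Each number in a solvent rests on single points at the gas-phase geometries, in electronic energy at B3LYP-D3(BJ)/def2-SVP, and is set against the gas phase; the barrier is counted from the complex of the two partners; up to 0.5 kcal/mol counts as about the same.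

The calculation finds a barrier of 17.5 kcal/mol in the gas phase.

Acetonitrile lowers the barrier by 6.3 kcal/mol in the conductor-like model and lowers it by 6.4 kcal/mol in SMD.

Toluene lowers the barrier by 3.3 kcal/mol in the conductor-like model and lowers it by 2.9 kcal/mol in SMD.

In the conductor-like model the barrier comes out 3.0 kcal/mol lower in acetonitrile than in toluene.

The charges are IAO charges.

The labelled atoms are, as drawn, the ketene carbons C7 and C2 and the ring carbons C5 and C8; at them C7-C5 and C2-C8 form, and C7-C2 and C8-C5 each drop to a single bond.

Signs aside, the labelled atoms bear 0.11 e less charge at the transition state than at the reactant end of the path.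

Take 100 steps computed alike whose labelled atoms bear over 0.10 e less charge, signs aside, at the transition state: acetonitrile in the conductor-like model lowers the barrier in 31 of them, leaves it about the same in 36 and raises it in 33; this step is among the 31 with the lower barrier; in SMD acetonitrile lowers this step's barrier.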